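Start with what sits on the six atoms that matter in this ether, `Brc1ccc(/[CH:7]=[CH:2]/[O:3][CH2:6][CH:8]=[CH2:9])cc1`. C7 and C2 are the two carbons of a double bond. C7 carries one hydrogen and a benzene ring with a bromine opposite the point of attachment; C2 carries one hydrogen and the ether oxygen O3. That double bond is drawn trans, with the aryl ring and O3 on opposite sides of it. On the far side of O3 stands an allyl group: C6 is a methylene joined to O3, C8 is an alkene carbon with one hydrogen, and C9 is the methylene end of the allyl double bond. C6, C8 and C9 carry hydrogens alone, and the aryl ring on C7 is the one substituent on the carbons of the chain.

Laid out, the atoms run C7, C2, O3, C6, C8, C9, and the two ends of that chain are the carbons that meet. C7-C9 forms as a new carbon-carbon bond, and O3-C6 breaks in the same step. At the saddle point the six atoms make a ring, boat-shaped. C2-O3 rises to a double bond, C6-C8 rises to a double bond, C7-C2 drops to a single bond, and C8-C9 drops to a single bond.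

The product is an aldehyde, `Brc1ccc([C@H:7]([CH2:9][CH:8]=[CH2:6])[CH:2]=[O:3])cc1`. O3 is now the carbonyl oxygen on C2, which keeps its hydrogen. C7 keeps the aryl ring and its hydrogen, and with C2 and C9 it bears four different groups, drawn as one configuration. The allyl unit now hangs from its other end: C9 is the methylene on C7, and C8 and C6 make up the terminal alkene. The bromine stays where it was on the ring.

A card of this reaction's class is counted over 54 reactions that we have computed ourselves, each with a path that joins its two ends; each is, as drawn, a Claisen-type [3,3]-sigmatropic rearrangement of an allyl vinyl or allyl aryl ether, sulfide or amine; all of them are computed here along the path that passes through a boat-shaped saddle point, start from a 1-substituted allyl vinyl ether, and vary in the (E) group on the end carbon of the vinyl part. At ωB97M-V/def2-TZVP//B3LYP-D3(BJ)/def2-SVP in the gas phase, all energies are electronic; a barrier counts from the minimum at the reactant end of the path. Eight of ten barriers of the card lie between 34.3 kcal/mol and 37.4 kcal/mol; the median is 36.1 kcal/mol. Tried on its own members, each left out in turn, the median of the others misses the calculated barrier by 0.9 kcal/mol on the mean; 94% of these estimates lie within two kcal/mol. Left out in its turn, this reaction is given 36.1 kcal/mol. The calculation gives a barrier of 35.7 kcal/mol. This barrier lies inside the span in which eight of ten of the card's barriers lie. The estimate missed by 0.4 kcal/mol, too high; that is smaller than the card's mean error of 0.9 kcal/mol. At the saddle point, for C7-C9 the card's middle eight tenths run from 2.41 Å to 2.51 Å, the card's estimate is 2.45 Å, the calculated length 2.47 Å; for O3-C6 the card's middle eight tenths run from 1.98 Å to 2.04 Å, the card's estimate is 2.01 Å, the calculated length 2.02 Å. As judged by how far its bonds have changed, the saddle point is central.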